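`C[N-:5][N+:4]#[C:7]C(F)(F)F.CS[C:9]#[C:8]C`

A methyl group sits on N5 and a trifluoromethyl group on C7 in `C[N-:5][N+:4]#[C:7]C(F)(F)F`, and a methylthio group sits on C9 and a methyl group on C8 in `CS[C:9]#[C:8]C`. The reaction as drawn is `C[N-:5][N+:4]#[C:7]C(F)(F)F.CS[C:9]#[C:8]C>>CS[c:9]1[n:5](C)[n:4][c:7](C(F)(F)F)[c:8]1C`. The step drawn here, read from left to right, is a 1,3-dipolar cycloaddition of a nitrile imine to an alkyne. In the nitrile imine, N5, N4 and C7 make up a chain of three atoms. N5 carries the formal negative charge and N4 the formal positive charge; N4-N5 is drawn as a single bond and C7-N4 as a triple bond. The carbon of the trifluoromethyl group is the one further neighbour of C7, and N4 has no substituent. In the alkyne, C8-C9 is the triple bond, with sulfur as the further neighbour of C9 and a methyl carbon as that of C8; neither alkyne carbon carries hydrogen. Two bonds form: C7-C8, a new bond between the carbon bearing the trifluoromethyl group and the carbon bearing the methyl group, and N5-C9, a new bond between the methylated nitrogen and the carbon bearing sulfur. With the product written in localised bonds, C7-N4 drops to a double bond and C8-C9 drops to a double bond, while N4-N5 is still drawn as a single bond. At the saddle point the reacting atoms form a ring of five atoms. The product `CS[c:9]1[c:8](C)[c:7](C(F)(F)F)[n:4][n:5]1C` is a neutral pyrazole: N5, N4, C7, C8 and C9 make up its five-membered ring, with methyl on N5, trifluoromethyl on C7, methyl on C8 and methylthio on C9. The geometries come from B3LYP-D3(BJ)/def2-SVP; the barriers, electronic energies in the gas phase, count from the separated molecules. 3.7 kcal/mol at B3LYP-D3(BJ)/def2-SVP, 8.0 kcal/mol at B3LYP-D3(BJ)/def2-TZVP: this step's barrier moves by +4.3 kcal/mol between the two. The 103 steps of its class computed alike show +2.5 kcal/mol in the median for that change, eight of ten between +2.0 kcal/mol and +3.6 kcal/mol: this step lies over the upper end of that span. A next step of this class computed alike: its barrier at B3LYP-D3(BJ)/def2-SVP plus the class's median, give or take 1.1 kcal/mol, is what to expect at B3LYP-D3(BJ)/def2-TZVP: it held in eight of ten or more of these steps. For this step the sum is 6.2 kcal/mol and the barrier at B3LYP-D3(BJ)/def2-TZVP 8.0 kcal/mol: 1.8 kcal/mol apart, outside the allowance; taken as it is, the barrier at B3LYP-D3(BJ)/def2-SVP misses that at B3LYP-D3(BJ)/def2-TZVP by 4.3 kcal/mol; this step is itself among the 103 steps counted.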